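In `C[SiH:5](C)[C@H:8]1[CH:3]=[CH:7][CH:2]=[C:9]1c1ccccc1` a dimethylsilyl group and a hydrogen sit on C8, the one saturated carbon of a five-membered ring. The two ring neighbours of C8 are not alike: C3 carries a hydrogen, and C9 carries a phenyl group. The ring holds two drawn double bonds, C3-C7 and C2-C9. The silyl group can move from C8 to either neighbour, and the two rival paths part at that receiving carbon. Both start from the same structure and move the same group, and on both Si5-C8 breaks.

Path 2 is the shift to C9, in which Si5-C9 forms: `C[SiH:5](C)[C@H:8]1[CH:3]=[CH:7][CH:2]=[C:9]1c1ccccc1>>C[SiH:5](C)[C@@:9]1(c2ccccc2)[CH:8]=[CH:3][CH:7]=[CH:2]1`. Along this path C8-C3 and C2-C7 each rise to a double bond, while C9-C2 and C7-C3 each drop to a single bond. In the drawn product `C[SiH:5](C)[C:9]1(c2ccccc2)[CH:8]=[CH:3][CH:7]=[CH:2]1` the silyl group and the phenyl group stand on the same ring carbon. Path 1 is the shift to C3, in which Si5-C3 forms: `C[SiH:5](C)[C@H:8]1[CH:3]=[CH:7][CH:2]=[C:9]1c1ccccc1>>C[SiH:5](C)[C@@H:3]1[CH:8]=[C:9](c2ccccc2)[CH:2]=[CH:7]1`. Along this path C8-C9 and C7-C2 each rise to a double bond, while C3-C7 and C2-C9 each drop to a single bond. In the drawn product `C[SiH](C)[C@H]1C=CC(c2ccccc2)=C1` the silyl group stands on a ring carbon with a hydrogen, and the phenyl group stays on a doubly bonded ring carbon.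

From these structures the forecaster reasoned that the two paths would differ mainly at the receiving carbon. On path 1 the phenyl group would stay conjugated with the diene. On path 2 the silyl group would land on a carbon already bearing the phenyl group, and that carbon would become quaternary. The phenyl group would then be twisted out of conjugation, and the product should be the less stable isomer. The transition state should feel a good part of that penalty. The forecaster expected that path 1 would have the lower barrier, and that the gap would come from the penalty on path 2. It guessed a size for that gap as well.

Barriers are counted from the reactant at its lowest located minimum; unless something else is named they are given in electronic energy, in the gas phase, at ωB97M-V/def2-TZVP//B3LYP-D3(BJ)/def2-SVP. On the order of the two barriers, the blind forecast that path 1 would have the lower barrier holds: the barrier in electronic energy above the reactant at its lowest located minimum at ωB97M-V/def2-TZVP//B3LYP-D3(BJ)/def2-SVP in the gas phase on path 1, 13.2 kcal/mol, is lower than that on path 2, 15.5 kcal/mol. The blind forecast of 4.0 kcal/mol for the gap by which path 1 would lie below the other, both barriers taken in electronic energy above the reactant at its lowest located minimum at ωB97M-V/def2-TZVP//B3LYP-D3(BJ)/def2-SVP in the gas phase, came out 1.7 kcal/mol too large, which counts as a hit. Path 1 is favoured over path 2, of the paths computed, and the barrier in electronic energy above the reactant at its lowest located minimum at ωB97M-V/def2-TZVP//B3LYP-D3(BJ)/def2-SVP in the gas phase of path 2 lies 2.3 kcal/mol above that of path 1.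

What separates the two transition states? By bond order is meant the Wiberg bond order in the IAO basis, by charge the IAO charge, at B3LYP-D3(BJ)/def2-SVP. At the moving silicon, Si5-C8 and Si5-C9 are about equally far along at the transition state of path 2, and Si5-C8 and Si5-C3 are about equally far along at the transition state of path 1. Along the reaction coordinate, the transition state is central in both paths. Set side by side, the two paths are about the same in the mean share of their change in bond order that the two forming and breaking bonds have made, the charge on Si5, the charge on C8 and the synchronicity, all at the transition state. The receiving carbons carry charges of their own: the optimised structures have C9 with a charge of -0.09 e at the transition state of path 2 and C3 with a charge of -0.24 e at the transition state of path 1. Turning from the saddle points to the products, the reaction energy in electronic energy between the separate, relaxed molecules of the two sides at ωB97M-V/def2-TZVP//B3LYP-D3(BJ)/def2-SVP in the gas phase on path 1, 1.3 kcal/mol, is lower than that on path 2, 5.2 kcal/mol. Last comes the pair of barriers from the geometry optimisation itself: the barrier in electronic energy above the reactant at its lowest located minimum at B3LYP-D3(BJ)/def2-SVP in the gas phase on path 1, 15.1 kcal/mol, is lower than that on path 2, 17.4 kcal/mol.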